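Let us start with what you can read off the drawings. The first partner is `C[C:5](c1ccccc1)=[N+:8]=[N-:9]`. Its carbon C5 carries a methyl group and a phenyl group and is joined to N8, which is joined in turn to the terminal nitrogen N9. N8 is drawn with a positive formal charge and N9 with a negative one. The second partner is `C1[CH:4]=[CH:3]1`, a ring of three carbons in which C3 and C4 share the double bond and a methylene group bridges them.

Which bonds must change? C5-C4 forms and N9-C3 forms, and that is the list of new bonds for both routes. The reacting atoms C5, N8, N9, C3 and C4 make up a ring of five atoms at the transition state. In the product, C4-C3 drops to a single bond and C5-N8 drops to a single bond.

Where, then, is the fork? It lies in the stereochemistry alone. Path 1 ends at `C[C@@:5]1(c2ccccc2)[N:8]=[N:9][C@@H:3]2C[C@@H:4]21` and path 2 ends at `C[C@@:5]1(c2ccccc2)[N:8]=[N:9][C@H:3]2C[C@H:4]21`. The two products have the same connectivity, and they differ in the descriptors at the two ring-fusion carbons C3 and C4 relative to C5.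

What would you say from the structures alone? The forecaster reasoned that on path 1 the methylene bridge would end up on the side of the phenyl group. It reasoned that on path 2 the bridge would end up on the side of the methyl group. The forecaster pictured the phenyl group as lying flat with the diazo unit, so that the methylene hydrogens would come down over the face of the ring in an attractive contact. The methyl group was thought to offer only a repulsive contact between hydrogens, with nothing to make up for it. The forecaster expected that path 1 would have the slightly lower barrier.

To test this you need energies and a convention for them: what follows is electronic energy at ωB97M-V/def2-TZVP on geometries from B3LYP-D3(BJ)/def2-SVP in the gas phase wherever nothing else is named, with each barrier counted from the separated molecules. On the matter of the two barriers, the blind forecast that path 1 would have the lower barrier does not hold: the barrier in electronic energy above the separated molecules at ωB97M-V/def2-TZVP//B3LYP-D3(BJ)/def2-SVP in the gas phase on path 1, 8.5 kcal/mol, and that on path 2, 8.1 kcal/mol, are about the same.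

How wide is the gap between them? In the calculation, the barrier in electronic energy above the separated molecules at ωB97M-V/def2-TZVP//B3LYP-D3(BJ)/def2-SVP in the gas phase of path 2 and that of path 1 lie 0.4 kcal/mol apart, which counts as about the same. Does the geometry's own level change that? There, the barrier in electronic energy above the separated molecules at B3LYP-D3(BJ)/def2-SVP in the gas phase on path 1, 5.4 kcal/mol, and that on path 2, 5.2 kcal/mol, are about the same.

Now look at the saddle points themselves. One convention is needed here as well: bond orders are Wiberg bond orders in the IAO basis and charges are IAO charges, at B3LYP-D3(BJ)/def2-SVP. As for where they stand along the route, the transition state is early in both paths. For the two new bonds, at the transition state of path 1, C5-C4 and N9-C3 are about equally far along. Set the two structures side by side and the computed result is that the two paths are about the same in the C5-C4 distance, the N9-C3 distance, the charge on C5, the charge on N9, the charge on C4 and the charge on C3, all at the transition state.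

What about the product side? Here the optimised structures do separate: the reaction energy in electronic energy between the separate, relaxed molecules of the two sides at ωB97M-V/def2-TZVP//B3LYP-D3(BJ)/def2-SVP in the gas phase on path 2, -62.4 kcal/mol, is higher than that on path 1, -64.0 kcal/mol.

And the ruling on the fork is this: path 2 and path 1 lie too close to name a winner.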